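Exam question: trace the reaction `C/[N+:3]([O-:2])=[CH:5]/c1ccccc1F.C[C:9]1=[CH:1]C1>>C[N:3]1[O:2][C@@H:1]2C[C@:9]2(C)[C@H:5]1c1ccccc1F` from the reactant end of its path to the product end.

The bonds change in a ring of five atoms: O2, N3, C5, C9 and C1. Three of these come from the first molecule, `C/[N+:3]([O-:2])=[CH:5]/c1ccccc1F`. There N3 carries a methyl group and a formal positive charge, O2 carries a formal negative charge, and C5 is doubly bonded to N3 and bears a hydrogen and a benzene ring with a fluorine next to the point of attachment. The other two atoms come from the second molecule, `C[C:9]1=[CH:1]C1`. This molecule is a three-membered carbon ring with a methyl group. Its double bond joins C9, which holds the methyl group, to C1, which holds a hydrogen. The remaining ring carbon is a methylene group and carries no label.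

Two bonds form, C5-C9 and O2-C1. C5-N3 drops to a single bond, and C9-C1 drops to a single bond. The two molecules join into one and no atom is lost: the product `C[N:3]1[O:2][C@@H:1]2C[C@:9]2(C)[C@H:5]1c1ccccc1F` holds O2, N3, C5, C9 and C1 in one ring, and both formal charges are gone. C9-C1 is shared with the ring that came from the second molecule.

The step drawn here, read from left to right, is a 1,3-dipolar cycloaddition of a nitrone to an alkene. The ring that holds the reacting double bond sits under the dipole's middle atom, and the group on that ring's reacting carbon points away from that atom.

For the numbers along the path, unless the sentence names something else, read every energy as electronic energy at B3LYP-D3(BJ)/def2-SVP in the gas phase and every barrier as measured from the complex of the two partners. Throughout, by bond order is meant the Wiberg bond order in the IAO basis, by charge the IAO charge.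

The atoms to look at on the way are C5 and C9 on one side, O2 and C1 on the other. The point at 2% of the stretch of the path in which the bonds change has an electronic energy at B3LYP-D3(BJ)/def2-SVP in the gas phase of 6.4 kcal/mol above the complex of the two partners, with 2.79 Å for C5-C9 (bond order 0.05), 2.49 Å for O2-C1 (0.07).

Where does the transition state lie? The transition state is reached at 43% of the stretch of the path in which the bonds change. How high does it stand? The climb to it comes out as a barrier of 14.8 kcal/mol at B3LYP-D3(BJ)/def2-SVP in the gas phase, in electronic energy, above the complex of the two partners, and beside it stands a barrier of 17.8 kcal/mol at ωB97M-V/def2-TZVP//B3LYP-D3(BJ)/def2-SVP in the gas phase, in electronic energy, above the complex of the two partners.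

Which of the bonds C5-C9 and O2-C1 has come further there? At the transition state, O2-C1 and C5-C9 are about equally far along. And how far along is the transition state, judged by the bonds? Judged by how far the bond changes have come at the transition state, 33% on average (under 40% early, over 60% late), the transition state is early; the per cent of the stretch says where it lies on the way, which is another measure.

Do C5-C9 and O2-C1 change together or one after the other along the path? Along the path O2-C1 and C5-C9 change together. Where on the stretch does each of them reach the middle of its change? O2-C1 is half changed at 55% of the stretch of the path in which the bonds change, and C5-C9 is half changed at 57% of that stretch. The path runs in one stage.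

Beyond the saddle point the atoms to look at are again C5, C9, O2 and C1. The point at 96% of the stretch of the path in which the bonds change has an electronic energy at B3LYP-D3(BJ)/def2-SVP in the gas phase of 22.8 kcal/mol below the complex of the two partners, with 1.67 Å for C5-C9 (bond order 0.88), 1.52 Å for O2-C1 (0.90). The path goes on beyond the point at 96% of that stretch: the energy there is still 12.9 kcal/mol above the minimum at the product end of the path. The step has a -35.7 kcal/mol reaction energy at B3LYP-D3(BJ)/def2-SVP in the gas phase, in electronic energy, between the minima at the two ends of the path.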